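Let me start with what is drawn. The starting sulfone is `C[C@:1]1(c2ccccc2)[CH:9]=[CH:5][CH2:6][S:7]1(=O)=O`. Its ring has five members. S7 carries two oxygens and is bonded to C1 and C6. C1 is quaternary: it holds a methyl group, a phenyl group, S7 and C9. C9 is double-bonded to C5. C6 is a methylene carbon bonded to C5 and S7. The rival path starts from `C[C@@:1]1(c2ccccc2)[CH:9]=[CH:5][CH2:6][S:7]1(=O)=O`. That drawing has the opposite handedness at C1, and its atoms are connected in the same way. The two drawings are mirror images, and either enantiomer can take either path.

What must change? Two bonds break, C1-S7 and C6-S7. S7 leaves with its two oxygens as sulfur dioxide, `O=S=O`. C1-C9 rises to a double bond. C5-C6 rises to a double bond. C9-C5 drops to a single bond. I write the whole step once, for the E-alkene path: `C[C@:1]1(c2ccccc2)[CH:9]=[CH:5][CH2:6][S:7]1(=O)=O>>C/[C:1](c1ccccc1)=[CH:9]\[CH:5]=[CH2:6].O=[S:7]=O`. The list of bonds is identical on both paths. I therefore name each path by the diene it gives. The E-alkene path gives `[CH2:6]=[CH:5]/[CH:9]=[C:1](\C)c1ccccc1`. The Z-alkene path gives `[CH2:6]=[CH:5]/[CH:9]=[C:1](/C)c1ccccc1`. The fork lies in the arrangement of the groups around C1-C9 in the diene.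

From the structures one would expect the two paths to part over which group on C1 turns inward toward C6. The forecaster pictured the methyl group turning inward on the E-alkene path. On the Z-alkene path the phenyl group would turn inward toward a hydrogen on C6. The methyl group would then go outside. The forecaster judged a phenyl group to be the larger and flatter of the two. Turned inward, it should push against that hydrogen. It should also lose conjugation with the forming C1-C9 double bond. Turned outward, it should lie nearly in the plane of the diene and should stabilise the delocalised transition state. The forecaster thought that both effects would point the same way. The forecaster expected that the E-alkene path would have the lower barrier.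

Barriers are counted from the reactant at its lowest located minimum; unless something else is named they are given in electronic energy, in the gas phase, at ωB97M-V/def2-TZVP//B3LYP-D3(BJ)/def2-SVP. As to the two barriers, the blind forecast that the E-alkene path would have the lower barrier does not hold: the barrier in electronic energy above the reactant at its lowest located minimum at ωB97M-V/def2-TZVP//B3LYP-D3(BJ)/def2-SVP in the gas phase on the E-alkene path, 32.1 kcal/mol, and that on the Z-alkene path, 31.6 kcal/mol, are about the same.

Next I want the gap itself. The barrier in electronic energy above the reactant at its lowest located minimum at ωB97M-V/def2-TZVP//B3LYP-D3(BJ)/def2-SVP in the gas phase of the Z-alkene path and that of the E-alkene path lie 0.5 kcal/mol apart, which counts as about the same. Can I name a path? The Z-alkene path and the E-alkene path lie too close to name a winner.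

Now I go to the transition states and look at the two breaking bonds. E-alkene path first, with both bonds side by side. C6-S7 at the E-alkene transition state, 2.27 Å, is shorter than C1-S7, 2.46 Å. I ask the same question of the Z-alkene path. C1-S7 at the Z-alkene transition state, 2.49 Å, is longer than C6-S7, 2.22 Å. Now I go across the pair and take C6-S7 alone. C6-S7 at the E-alkene transition state, 2.27 Å, is longer than that bond at the Z-alkene transition state, 2.22 Å.

Lengths are one measure, and bond orders are another. By bond order is meant the Wiberg bond order in the IAO basis, at B3LYP-D3(BJ)/def2-SVP. With that fixed, I take the remaining comparison of the two saddle points in one go. The two paths are about the same in the C1-S7 distance, the mean share of their change in bond order that the two breaking bonds have made and the synchronicity, all at the transition state. Where does each saddle point sit along its path? The transition state is central in both paths.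

Now I turn to the far end of each path, with the diene and sulfur dioxide apart. The reaction energy in electronic energy between the separate, relaxed molecules of the two sides at ωB97M-V/def2-TZVP//B3LYP-D3(BJ)/def2-SVP in the gas phase on the E-alkene path, 14.4 kcal/mol, and that on the Z-alkene path, 14.1 kcal/mol, are about the same. One more pair of barriers remains, and I note it down. The barrier in electronic energy above the reactant at its lowest located minimum at B3LYP-D3(BJ)/def2-SVP in the gas phase on the E-alkene path, 17.6 kcal/mol, and that on the Z-alkene path, 17.7 kcal/mol, are about the same.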